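Question: for the step `[CH:4]#[CH:2].CC(=O)OC[S:1][OH:5]>>CC(=O)OC[S@:1]([CH:2]=[CH2:4])=[O:5]`, how high is the barrier, and how far does that number differ from level to level on the same geometries?

Answer: start with the groups on the reacting atoms. S1 carries two groups: a methylene carbon, whose oxygen neighbour belongs to an ester group, and the oxygen O5, which in turn holds the hydrogen H5. In `[CH:4]#[CH:2]`, C2 and C4 are joined by a triple bond, and each carries one hydrogen of its own. Reading the two sides against each other, C2-S1 forms, C4-H5 forms and O5-H5 breaks. C4-C2 drops to a double bond, and S1-O5 rises to a double bond. As drawn, from left to right, this step is a syn addition of a sulfenic acid to an alkyne over five centres, giving the vinyl sulfoxide.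

The saddle point and the minima on both sides were optimised at B3LYP-D3(BJ)/def2-SVP. Every other level here is a single point on those geometries. Three things are open. What are the barrier and the reaction energy at the level of the geometries? What does each further level give for them? How large is the shift of the barrier at each of these levels?

What follows is electronic energy at B3LYP-D3(BJ)/def2-SVP in the gas phase, with each barrier counted from the separated molecules, wherever nothing else is named. The calculation finds a barrier that comes to 14.4 kcal/mol above the separated molecules, in electronic energy at B3LYP-D3(BJ)/def2-SVP in the gas phase. For the whole step there is a reaction energy that comes to -21.8 kcal/mol between the separate, relaxed molecules of the two sides, in electronic energy at B3LYP-D3(BJ)/def2-SVP in the gas phase.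

What remains once the dispersion term is taken off, with the basis set kept? That leaves a barrier that comes to 19.8 kcal/mol above the separated molecules, in electronic energy at B3LYP/def2-SVP//B3LYP-D3(BJ)/def2-SVP in the gas phase. The whole step then comes out with a reaction energy that comes to -16.8 kcal/mol between the separate, relaxed molecules of the two sides, in electronic energy at B3LYP/def2-SVP//B3LYP-D3(BJ)/def2-SVP in the gas phase. At B3LYP-D3(BJ)/def2-SVP, in electronic energy, the D3(BJ) dispersion term lowers the barrier, counted from the separated molecules, by 5.4 kcal/mol.

Now the basis set changes and the dispersion term stays on. What do the numbers become? On those geometries the calculation yields a barrier that comes to 13.6 kcal/mol above the separated molecules, in electronic energy at B3LYP-D3(BJ)/6-31G(d)//B3LYP-D3(BJ)/def2-SVP in the gas phase. Its companion for the whole step is a reaction energy that comes to -27.6 kcal/mol between the separate, relaxed molecules of the two sides, in electronic energy at B3LYP-D3(BJ)/6-31G(d)//B3LYP-D3(BJ)/def2-SVP in the gas phase. In electronic energy in the gas phase, the change from B3LYP-D3(BJ)/def2-SVP to B3LYP-D3(BJ)/6-31G(d)//B3LYP-D3(BJ)/def2-SVP moves the barrier, counted from the separated molecules, by 0.8 kcal/mol: the two values count as about the same.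

What happens with both changes at once, the dispersion term off and this second basis set in place? The result is a barrier that comes to 19.0 kcal/mol above the separated molecules, in electronic energy at B3LYP/6-31G(d)//B3LYP-D3(BJ)/def2-SVP in the gas phase. The whole step has a reaction energy that comes to -22.6 kcal/mol between the separate, relaxed molecules of the two sides, in electronic energy at B3LYP/6-31G(d)//B3LYP-D3(BJ)/def2-SVP in the gas phase. In electronic energy in the gas phase, the change from B3LYP-D3(BJ)/def2-SVP to B3LYP/6-31G(d)//B3LYP-D3(BJ)/def2-SVP raises the barrier, counted from the separated molecules, by 4.6 kcal/mol.

Two further functionals remain, and the next one keeps the basis set of the geometries. On the same geometries it yields a barrier that comes to 18.8 kcal/mol above the separated molecules, in electronic energy at ωB97X-D/def2-SVP//B3LYP-D3(BJ)/def2-SVP in the gas phase. For the whole step the calculation has a reaction energy that comes to -20.7 kcal/mol between the separate, relaxed molecules of the two sides, in electronic energy at ωB97X-D/def2-SVP//B3LYP-D3(BJ)/def2-SVP in the gas phase. In electronic energy in the gas phase, the change from B3LYP-D3(BJ)/def2-SVP to ωB97X-D/def2-SVP//B3LYP-D3(BJ)/def2-SVP raises the barrier, counted from the separated molecules, by 4.4 kcal/mol.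

The last level changes functional and basis set alike. On those geometries it brings a barrier that comes to 20.3 kcal/mol above the separated molecules, in electronic energy at M06-2X/def2-TZVP//B3LYP-D3(BJ)/def2-SVP in the gas phase. The whole step stands at a reaction energy that comes to -23.2 kcal/mol between the separate, relaxed molecules of the two sides, in electronic energy at M06-2X/def2-TZVP//B3LYP-D3(BJ)/def2-SVP in the gas phase. In electronic energy in the gas phase, the change from B3LYP-D3(BJ)/def2-SVP to M06-2X/def2-TZVP//B3LYP-D3(BJ)/def2-SVP raises the barrier, counted from the separated molecules, by 5.9 kcal/mol.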